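Which bonds have to be made and broken in `COC(=O)[c:7]1nc[cH:8][n:3][n:6]1.c1csc([C:2]#[CH:9])c1>>COC(=O)[c:7]1nc[cH:8][c:2](-c2cccs2)[cH:9]1.[N:3]#[N:6]`?

As drawn, from left to right, this step is a Diels-Alder reaction of a triazine or pyridazine with an alkyne in which dinitrogen leaves in the same kinetic step. From the saddle point the path followed at this level leads down to the aromatic ring and dinitrogen and passes the bicyclic adduct's geometry without stopping at a minimum.

Start with the left side, where you have two molecules. `COC(=O)[c:7]1nc[cH:8][n:3][n:6]1` is a six-membered ring with three nitrogen atoms, a triazine. N3 and N6 are neighbours in that ring, and N6 is bonded to C7. C7 carries the methyl ester group, and its other ring neighbour is the third nitrogen. C8 carries a hydrogen and is bonded to N3. The partner, `[CH:9]#[C:2]c1cccs1`, is an alkyne: C9 is its terminal carbon, with a hydrogen, and C2 carries the thiophene ring.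

What stands on the right? `COC(=O)c1cc(-c2cccs2)ccn1` is a pyridine, a six-membered ring with one nitrogen, and `N#N` is dinitrogen.

Now the bonds. C7-C9 and C8-C2 are new on the product side, and they join the two alkyne carbons into the ring. C7-N6 and N3-C8 are gone. C9-C2, the triple bond of the alkyne, is a ring bond of the pyridine. N6-N3, a ring bond of the triazine, is the triple bond of dinitrogen.

And where do the alkyne's atoms stand in the new ring? C9, with its hydrogen, lies between C7 and C2, and C2, with the thiophene ring, is bonded to C8.

The geometries come from B3LYP-D3(BJ)/def2-SVP and stay the same at both levels; a reaction energy is the difference between the separate, relaxed molecules of the two sides; the energies are electronic, in the gas phase. From B3LYP/def2-SVP to B3LYP-D3(BJ)/def2-SVP this step's reaction energy goes from -100.7 kcal/mol to -104.8 kcal/mol; the shift is -4.1 kcal/mol. Among the 156 steps counted for this class, the shift has its median at -3.9 kcal/mol; -5.6 kcal/mol to -2.8 kcal/mol holds eight of ten; this step, one of those counted, lies inside that span. With a further step of this class in hand, its reaction energy at B3LYP/def2-SVP less 3.9 kcal/mol stands for the one at B3LYP-D3(BJ)/def2-SVP, give or take 1.7 kcal/mol, as far as that span reaches from the median; it is the shift's spread that the margin measures: how near either level comes to the true value is another matter. On this step: -100.7 kcal/mol less 3.9 kcal/mol gives -104.6 kcal/mol, where B3LYP-D3(BJ)/def2-SVP gives -104.8 kcal/mol; the difference, 0.2 kcal/mol, is inside the margin.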